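Which bonds have to be made and which broken in `[CH3:7][OH:9].FC(F)[C:4](c1ccccn1)=[O:1]>>[CH2:7]=[O:9].FC(F)[C@@H:4](c1ccccn1)[OH:1]`? As drawn, from left to right, this step is an uncatalysed transfer of two hydrogens from an alcohol to a carbonyl group. Two bonds form, H7-C4 and H9-O1, and two break, H7-C7 and O9-H9.

Start with the alcohol, `[CH3:7][OH:9]`, which is methanol. Its carbon C7 carries three hydrogens, and H7 is one of them; the other two remain on C7. Its oxygen O9 carries H9, the hydroxyl hydrogen, and is joined to C7 by a single bond. What does methanol give up, then? Two hydrogens from two different atoms: H7 from carbon and H9 from oxygen.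

Now look at the carbonyl partner, `[O:1]=[C:4](c1ccccn1)C(F)F`, a ketone. Its carbonyl carbon C4 is double-bonded to O1 and bears two further substituents. One is a difluoromethyl group, whose carbon carries two fluorines and one hydrogen. The other is a pyridine ring, six atoms with one nitrogen among them, attached to C4 through the ring carbon adjacent to that nitrogen. As drawn, neither C4 nor O1 bears a hydrogen. Where does each incoming hydrogen land? H7 passes from carbon to carbon, from C7 to C4, and H9 passes from oxygen to oxygen, from O9 to O1. The bonds to the fluorines and the bonds of the pyridine ring stay as they are.

C7-O9 rises to a double bond, and `[CH2:7]=[O:9]`, formaldehyde, is what remains of methanol. C4-O1 drops to a single bond. In `[OH:1][C@H:4](c1ccccn1)C(F)F`, a secondary alcohol, C4 now bears the former H7 and O1 bears the former H9, and C4 is a stereocentre, drawn with one configuration.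

Barriers from the separated molecules, in electronic energy, in the gas phase, on geometries optimised at B3LYP-D3(BJ)/def2-SVP. Between B3LYP-D3(BJ)/def2-SVP and ωB97M-V/def2-TZVP this step's barrier moves by +9.1 kcal/mol: from 21.1 kcal/mol to 30.2 kcal/mol. Of its class 123 steps are computed alike: for them that move has a median of +9.2 kcal/mol, and eight of ten lie between +8.6 kcal/mol and +10.0 kcal/mol: this step lies inside that span. What to allow for on a next step of this class computed alike: 0.8 kcal/mol around the barrier at B3LYP-D3(BJ)/def2-SVP with the class's median added, as in eight of ten or more of these steps. For this step too the sum came within the allowance: 30.3 kcal/mol, 0.1 kcal/mol from its barrier at ωB97M-V/def2-TZVP; without the median added the miss is 9.1 kcal/mol; this step is itself among the 123 steps counted.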